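A: Read the drawing of `C[C@@H:5]([OH:9])[C@@H:3](O)[CH:4]=O`. C5 carries a methyl group and the hydroxyl oxygen O9. Its neighbour C3 carries a second hydroxyl group and the aldehyde carbon C4.

B: And the products are `C/[CH:5]=[CH:3]/O` and `O=[CH:4][OH:9]`. Which bonds have to change?

A: O9-C4 forms. C3-C4 breaks and C5-O9 breaks. C5-C3 rises to a double bond. The four reacting atoms, C5, C3, C4 and O9, make a ring of four at the transition state, and O9 keeps its hydrogen in all three pictures.

B: What would one expect from the drawing alone?

A: The forecaster reasoned that no hydrogen is there to serve as a relay, so the whole hydroxyl group would have to shift over the small ring. It expected that to be costly and guessed a barrier above those of ordinary additions or eliminations.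

B: Did it grant the substituents any help?

A: The forecaster thought the hydroxyl group on C3 should feed electron density into the growing double bond. It reasoned that the methyl group on C5 would steady positive character there as the bond to oxygen loosens.

B: And which bond did it place further along?

A: The forecaster argued that an oxygen lone pair should add easily to an aldehyde carbon. It therefore expected the new bond to C4 to be further along than the breaking of the bond from C5 to oxygen. It pictured an oxetane-like addition in which the old carbon-oxygen bond would be stretched but still present.

B: Then the geometry. How long are the three bonds at the saddle point?

A: The calculation gives O9-C4 at 1.59 Å and C3-C4 at 1.78 Å and C5-O9 at 2.09 Å at the transition state. For reference, it gives C5-O9 measuring 1.42 Å in the reactant as the data set optimised it and C3-C4 measuring 1.52 Å.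

B: How do the two guessed distances stand?

A: For the new bond, the blind forecast of 1.75 Å for O9-C4 at the transition state came out 0.16 Å too long. For the breaking bond to oxygen, the forecast of 2.05 Å for C5-O9 came out 0.04 Å too short, which counts as a hit.

B: Lengths alone do not tell how far a bond has come. What do you use?

A: Bond orders; the charges are IAO charges and the bond orders are of Wiberg's kind, in the IAO basis, at B3LYP-D3(BJ)/def2-SVP on the data set's geometries. The calculation gives an O9-C4 bond order of 0.70 at the transition state, a C3-C4 bond order of 0.60 and a C5-O9 bond order of 0.28.

B: As shares of each bond's change?

A: On the bonds to oxygen: O9-C4 stands at 60% of its change in bond order, and C5-O9 stands at 72% of its change in bond order. On the carbon-carbon bond: C3-C4 stands at 39% of its change in bond order.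

B: What can be said of the carbon-carbon bond against the other two?

A: At the transition state, O9-C4 is further along than C3-C4, and at the transition state, C3-C4 is less advanced than C5-O9.

B: And the forecaster's pair, the two bonds to O9?

A: On that pair: the blind forecast that O9-C4 would be further along than C5-O9 at the transition state has the numbers leaning against it: they put C5-O9 ahead, though not by enough on every measure for a firm call.

B: Where does the saddle point lie overall?

A: By the calculation, on average the three forming and breaking bonds stand at 57% of their change in bond order at the transition state, and the saddle point is central.

B: Does positive character show up on C5?

A: The calculation gives C5 with a charge of 0.11 e in the reactant as the data set optimised it, and then C5 with a charge of 0.10 e at the transition state.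

B: Now the energies. State the convention.

A: Here barriers are counted from the reactant as the data set optimised it; unless something else is named they are given in electronic energy with zero-point energy, in the gas phase, at B97-D3/def2-mSVP. The energies at B97-D3/def2-mSVP are those of the data set of Grambow, Pattanaik and Green; the set checked that the motion of the imaginary mode fits the bonds that change and reports no path followed down from the saddle point; bond orders, charges and any energy named at B3LYP-D3(BJ)/def2-SVP are ours, on the data set's geometries.

B: How high is the barrier?

A: The calculation gives a barrier of 43.9 kcal/mol in electronic energy with zero-point energy at B97-D3/def2-mSVP in the gas phase (above the reactant as the data set optimised it). The blind forecast of 60.0 kcal/mol for the barrier in electronic energy with zero-point energy at B97-D3/def2-mSVP in the gas phase (above the reactant as the data set optimised it) came out 16.1 kcal/mol too high.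

B: How do the two sides compare?

A: The calculation gives a reaction energy of -7.3 kcal/mol in electronic energy with zero-point energy at B97-D3/def2-mSVP in the gas phase (between the two sides as the data set optimised them).

B: And the way back?

A: For that the calculation gives a reverse barrier of 51.2 kcal/mol in electronic energy with zero-point energy at B97-D3/def2-mSVP in the gas phase (above the products as the data set optimised them together, as one complex).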